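`Clc1cccc([C@@:8]23[CH:7]=[CH:2][C@@H:9]([CH:6]=[CH:4]2)[CH2:11][CH2:3]3)c1`

A chlorophenyl group sits on C8 of the reactant, with the chlorine meta to the ring carbon bonded to C8, and a single hydrogen sits on C9: `Clc1cccc([C@@:8]23[CH:7]=[CH:2][C@@H:9]([CH:6]=[CH:4]2)[CH2:11][CH2:3]3)c1>>Clc1cccc(-[c:8]2[cH:7][cH:2][cH:9][cH:6][cH:4]2)c1.[CH2:11]=[CH2:3]`. As drawn, from left to right, this step is a retro-Diels-Alder loss of an alkene from a bicyclooctadiene to an arene. The bicyclic frame of the reactant holds eight carbons. C8 and C9 are its two bridgeheads, and three bridges of two carbons each join them. One bridge is made of C7 and C2, with a double bond between them; C7 is bonded to C8, and C2 to C9. Another is made of C4 and C6, again with a double bond between them; C4 is bonded to C8, and C6 to C9. The remaining bridge is saturated: two methylene carbons, C3 bonded to C8 and C11 bonded to C9. Two bonds break, C8-C3 and C9-C11, each between a bridgehead and a methylene carbon. C11-C3 rises to a double bond, and the two methylene carbons end up as ethene, `C=C`. The six carbons C8, C7, C2, C9, C6 and C4 end up as one benzene ring in `Clc1cccc(-[c:8]2[cH:7][cH:2][cH:9][cH:6][cH:4]2)c1`, a biphenyl with one chlorine, meta to the bond between its two rings. C8-C7, C8-C4, C2-C9 and C9-C6 gain double-bond character, and C7-C2 and C6-C4, each drawn double in the reactant, become bonds of that benzene ring. A barrier is counted from the reactant at its lowest located minimum; every structure stays as optimised in the gas phase; a solvent model changes the energy alone; the barriers told here are electronic energies, all at B3LYP-D3(BJ)/def2-SVP. From the gas phase to a conductor-like polarizable continuum model of toluene this step's barrier goes from 26.5 kcal/mol to 26.1 kcal/mol; the shift with the change of medium is -0.4 kcal/mol. In the class as counted, 158 steps, the median shift of the barrier is -0.4 kcal/mol; eight of ten lie between -0.6 kcal/mol and -0.1 kcal/mol; this step belongs to those counted and lies within that span. As for a further step of this class, the barrier in the conductor-like model of toluene is estimated as the one in the gas phase less 0.4 kcal/mol; that estimate has a margin of 0.3 kcal/mol (so far does the span reach from its median); no error of a continuum model is in that margin, only the spread of the shift; more than half of the median shift is margin here (0.3 kcal/mol of 0.4 kcal/mol): the direction carries to a further step, the size much less so. For the step at hand, 26.5 kcal/mol less 0.4 kcal/mol gives 26.1 kcal/mol, the very value computed in the conductor-like model of toluene, to the tenth; with nothing taken off the gap would be 0.4 kcal/mol. With the geometries unchanged, a better level, ωB97M-V/def2-TZVP, gives this step a gas-phase barrier of 33.9 kcal/mol.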